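`ClC[C:5](CCl)=[O+:2][O-:1].C[OH:3]`

C5-O3 and O1-H3 are the bonds to be made and O3-H3 is the bond to be broken in `ClC[C:5](CCl)=[O+:2][O-:1].C[OH:3]>>C[O:3][C:5](CCl)(CCl)[O:2][OH:1]`. As drawn, from left to right, this step is an addition of the O-H bond of a single water or alcohol molecule across a carbonyl oxide, computed in the gas phase. On the left stand two molecules. The carbonyl oxide `[O-:1][O+:2]=[C:5](CCl)CCl` has a double bond between C5 and O2, with the formal positive charge on O2 and the formal negative charge on the terminal oxygen, O1. Two chloromethyl groups sit at C5. Its partner is methanol, `C[OH:3]`, in which O3 carries a methyl group and H3. On the right stands one molecule, the hydroperoxide `C[O:3][C:5](CCl)(CCl)[O:2][OH:1]`, with no formal charge on any atom. The new bond C5-O3 joins the methanol oxygen to the carbon of the carbonyl oxide. The new bond O1-H3 gives the terminal oxygen its hydrogen. O3-H3 is lost, and O3 is the oxygen of a methoxy group on C5 in the product. C5-O2 drops to a single bond. Each reaction energy is the difference between the separate, relaxed molecules of the two sides: what the product side has, less what the reactant side has; the geometries, the harmonic frequencies and the energies all come from one level, B3LYP-D3(BJ)/def2-SVP in the gas phase; in this class two molecules become one; 298.15 K, every species an ideal gas at 1 atm. The correction of this step is +16.2 kcal/mol: its reaction energy is -50.7 kcal/mol in electronic energy and -34.5 kcal/mol in free energy. By itself the entropy term is +13.5 kcal/mol: of two molecules' translation and rotation only one molecule's is left in the product; beside the entropy term stands +2.7 kcal/mol of zero-point energy and thermal enthalpy. Class aside, over 22,021 computed steps in which two molecules become one, none larger than 28 non-hydrogen atoms, the median of the corrections is +18.1 kcal/mol and four in five fall between +16.1 kcal/mol and +19.7 kcal/mol; a step of an unknown class can go by this: add 18.1 kcal/mol to its electronic reaction energy, give or take 2.0 kcal/mol. The margin is too narrow for some kinds of joining, though, whose correction is only about 15 kcal/mol. Within the class, over 95 counted steps, the correction has its median at +15.4 kcal/mol; +13.6 kcal/mol to +16.6 kcal/mol holds four of five; this step's own correction lies inside that range. For a further step of the class: add 15.4 kcal/mol to its electronic reaction energy to obtain the one in free energy; margin 1.8 kcal/mol, as far as that range reaches from the median; a margin here is on the correction alone, not on the reaction energy's own accuracy. On this step the coarser rule gives -32.6 kcal/mol against -34.5 kcal/mol computed: 1.9 kcal/mol apart, inside the coarser rule's margin of 2.0 kcal/mol. The class's rule on this step: -50.7 kcal/mol plus 15.4 kcal/mol gives -35.3 kcal/mol, 0.8 kcal/mol from the computed -34.5 kcal/mol, inside the class's margin of 1.8 kcal/mol; of the two the class's rule lands nearer.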